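The forecaster thought of cost on first seeing the drawing: a neutral step with no metal or base to hold it together should be intrinsically expensive. The drawing is `[CH3:1][OH:9].Fc1ccc([C:3](C2CC2)=[O:4])cc1>>[CH2:1]=[O:9].Fc1ccc([C@H:3](C2CC2)[OH:4])cc1`. The step drawn here, read from left to right, is an uncatalysed transfer of two hydrogens from an alcohol to a carbonyl group. Partner A is `[CH3:1][OH:9]`, which bears H1, C1, H9 and O9, and partner B is `[O:4]=[C:3](c1ccc(F)cc1)C1CC1`, which bears C3 and O4. In partner A, C1 bears H1 and is joined to O9, which bears H9. In partner B, C3 carries a para-fluorophenyl group and a cyclopropyl ring and is doubly bonded to O4. Read off the drawing, H1-C3 and H9-O4 form, H1-C1 and O9-H9 break, C1-O9 rises to a double bond and C3-O4 drops to a single bond.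

The forecaster reasoned that H1 would have to leave a carbon activated only by the lone pair of O9. The forecaster argued that both groups on C3 would make it a slightly poorer hydride acceptor. The alcohol was expected to be a poor hydride donor. All of this should add to the barrier above the weakly bound complex. The forecaster judged that the proton transfer between the two oxygens should be easy, while the hydride transfer between the two carbons should govern the saddle point. The forecaster pictured H9 partly shared at that point and still closer to O9 than to O4. The cost on the alcohol side and the gain on the carbonyl side were expected to roughly cancel, so the transition state should lie midway between reactant and product, with H1 about equidistant from C1 and C3.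

Unless something else is named, an energy here is a free energy (low modes after Grimme, 1 M) at M06-2X/def2-TZVP on geometries from B3LYP-D3(BJ)/def2-SVP in the gas phase, and a barrier is counted from the complex of the two partners. The optimised saddle point carries a single imaginary frequency of 1284i cm-1. Among the frontier orbitals, the gap from the HOMO of partner A to the LUMO of partner B at B3LYP-D3(BJ)/def2-SVP, 5.6 eV, is smaller than the gap from the HOMO of partner B to the LUMO of partner A at B3LYP-D3(BJ)/def2-SVP, 8.5 eV. The next question is what it costs to bring the two partners into their shapes at the saddle point. The 61.1 kcal/mol of electronic energy to distort partner A, the 17.2 kcal/mol of electronic energy to distort partner B and the electronic interaction energy of -52.6 kcal/mol between them add up to the barrier of 25.7 kcal/mol in electronic energy above the separated molecules at B3LYP-D3(BJ)/def2-SVP in the gas phase. On the free-energy scale, the calculation arrives at a barrier in free energy (low modes after Grimme, 1 M) above the complex of the two partners at M06-2X/def2-TZVP//B3LYP-D3(BJ)/def2-SVP in the gas phase that comes to 37.5 kcal/mol. The blind forecast of 45.0 kcal/mol for the barrier in free energy (low modes after Grimme, 1 M) above the complex of the two partners at M06-2X/def2-TZVP//B3LYP-D3(BJ)/def2-SVP in the gas phase lies 7.5 kcal/mol over the calculated value.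

The geometry of the saddle point comes next. By bond order is meant the Wiberg bond order in the IAO basis, by charge the IAO charge, at B3LYP-D3(BJ)/def2-SVP. The scale for H9 comes from O9-H9 at 0.97 Å at the reactant end of the path and H9-O4 at 0.97 Å at the product end of the path. The optimised structure has H9-O4 at 1.11 Å at the transition state. The forecast of 1.30 Å for H9-O4 is 0.19 Å longer than the calculated value. On the other side of H9 stands O9-H9 at 1.29 Å. The forecast of 1.12 Å for O9-H9 is 0.17 Å shorter than the calculated value. In the same structure H1 lies between C1 and C3, with H1-C1 at 1.34 Å and H1-C3 at 1.36 Å. The motion across the saddle point involves all four bonds: in the imaginary mode, H1-C3 makes up 30% of the stretching of the four forming and breaking bonds in the imaginary mode, and H1-C1 makes up 26% of the stretching of the four forming and breaking bonds in the imaginary mode.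

How far have the bonds come at this point? H1-C1 has made 50% of its change in bond order at the transition state, and H1-C3 has made 49% of its change in bond order. On the oxygen side, O9-H9 has made 62% of its change in bond order, and H9-O4 has made 63% of its change in bond order. The four forming and breaking bonds have made 56% of their change in bond order on average, and the calculation assigns the structure a synchronicity of 0.92 at the transition state. The blind forecast that the transition state would be central holds: the transition state is central.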